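`Br[C:5]#[N+:9][O-:4].CC[C:2](C)=[S:7]`

What does putting a bromo group in place of hydrogen on C5 of a nitrile oxide do to its cycloaddition with a thioketone?

Both reactions use the same thioketone, `CC[C:2](C)=[S:7]`, and both involve the same five reacting atoms: C5, N9 and O4 of the nitrile oxide, and C2 and S7 of the thioketone. The bromo member is drawn as `Br[C:5]#[N+:9][O-:4].CC[C:2](C)=[S:7]>>CC[C@:2]1(C)[O:4][N:9]=[C:5](Br)[S:7]1`. The hydrogen member starts from `[CH:5]#[N+:9][O-:4]` and differs in that one group alone. In each reaction C5-S7 forms, O4-C2 forms and S7-C2 drops to a single bond. C5-N9, drawn as a triple bond in the reactant, stands as a double bond in the product, within a ring of five atoms. The varied group sits on C5 itself, an atom that gains a bond.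

Three questions are open. How high is the barrier in each member? What do the reacting bonds look like at each transition state, taking C5-S7 at the varied atom and then O4-C2? Where does each reaction end?

The barrier comes first. Barriers are counted from the separated molecules; unless something else is named they are given in electronic energy, in the gas phase, at ωB97M-V/def2-TZVP//B3LYP-D3(BJ)/def2-SVP. For this pair, the calculation shows that from the hydrogen member to the bromo member the barrier in electronic energy above the separated molecules at ωB97M-V/def2-TZVP//B3LYP-D3(BJ)/def2-SVP in the gas phase goes down by 2.4 kcal/mol, from 5.7 kcal/mol to 3.3 kcal/mol.

Next come the transition states. The bond orders are of Wiberg's kind, in the IAO basis, at B3LYP-D3(BJ)/def2-SVP. As for their place on the path, the transition state is early in both members. Taking C5-S7, the bond at the varied atom, and then O4-C2, the computed structures show that the two members are about the same in the mean share of their change in bond order that the two forming bonds have made, the share of its change in bond order that C5-S7 has made, the share of its change in bond order that O4-C2 has made and the synchronicity, all at the transition state.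

The step ends at the ring products `CC[C@]1(C)ON=C(Br)S1` and `CC[C@@]1(C)ON=CS1`. For these two, in the calculation, the reaction energy in electronic energy between the separate, relaxed molecules of the two sides at ωB97M-V/def2-TZVP//B3LYP-D3(BJ)/def2-SVP in the gas phase for the bromo member, -55.3 kcal/mol, is lower than that for the hydrogen member, -48.3 kcal/mol.

The barriers can also be read at the level that supplied the geometries, where the barrier in electronic energy above the separated molecules at B3LYP-D3(BJ)/def2-SVP in the gas phase for the bromo member, -1.0 kcal/mol, is lower than that for the hydrogen member, 1.7 kcal/mol.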